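Look at what has to be made and broken in `CC[N:5]=[N+:1]=[N-:8].CC(=O)OCC[C:2]#[CH:6]>>CC[n:5]1[n:1][n:8][c:2](CCOC(C)=O)[cH:6]1`. Two new bonds have to form: N5-C6 and N8-C2. N5 carries the ethyl group, and C6 is the alkyne carbon with the hydrogen on it. N8 is the open end of the azide, and C2 is the alkyne carbon that carries the chain with the ester group. Nothing on the drawing breaks outright: N5, N1 and N8 stay linked in a row, and C6 stays joined to C2, drawn as a triple bond on the left and as a ring bond on the right. The product `CCn1cc(CCOC(C)=O)nn1` holds a ring of five atoms. The step drawn here, read from left to right, is a 1,3-dipolar cycloaddition of an azide to an alkyne.

How high is the barrier on the way to that ring? From which starting point is it counted, and how far does the answer move with the method and the surroundings? Someone planning the reaction wants one number, and one saddle point offers several.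

Here the level is ωB97M-V/def2-TZVP//B3LYP-D3(BJ)/def2-SVP in the gas phase, energies are told in electronic energy and a barrier is measured from the separated molecules, save where something else is named. The step faces a barrier that comes to 18.7 kcal/mol above the separated molecules, in electronic energy at ωB97M-V/def2-TZVP//B3LYP-D3(BJ)/def2-SVP in the gas phase.

Does the count have a second starting point? Taken from there, the step faces a barrier that comes to 24.5 kcal/mol above the complex of the two partners, in electronic energy at ωB97M-V/def2-TZVP//B3LYP-D3(BJ)/def2-SVP in the gas phase. For the method behind the geometries, counted from the complex of the two partners the barrier in electronic energy at B3LYP-D3(BJ)/def2-SVP in the gas phase is 8.8 kcal/mol higher than counted from the separated molecules. One caution: in a basis of this size each partner borrows the other's basis functions once the two are close, which lowers the complex and the transition state by a few kcal/mol against the separated molecules (basis-set superposition).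

Now keep the structures as they are and change only the method. Side by side, the barrier in electronic energy above the separated molecules in the gas phase, always with the saddle point and the minima on both sides as optimised at B3LYP-D3(BJ)/def2-SVP, comes to 12.1 kcal/mol at B3LYP-D3(BJ)/def2-SVP, 17.2 kcal/mol at B3LYP-D3(BJ)/def2-TZVP, 18.6 kcal/mol at M06-2X/6-311+G(d,p), 21.6 kcal/mol at M06-2X/def2-TZVP and 18.7 kcal/mol at ωB97M-V/def2-TZVP. Each of these can be set against the method that made the geometries. Keeping the same functional, from B3LYP-D3(BJ)/def2-SVP to B3LYP-D3(BJ)/def2-TZVP//B3LYP-D3(BJ)/def2-SVP the barrier, counted from the separated molecules, rises by 5.1 kcal/mol; both barriers are in electronic energy in the gas phase. Moving to the second functional with one basis set, from B3LYP-D3(BJ)/def2-SVP to M06-2X/6-311+G(d,p)//B3LYP-D3(BJ)/def2-SVP the barrier, counted from the separated molecules, rises by 6.5 kcal/mol; both barriers are in electronic energy in the gas phase. With that functional and the other basis set, from B3LYP-D3(BJ)/def2-SVP to M06-2X/def2-TZVP//B3LYP-D3(BJ)/def2-SVP the barrier, counted from the separated molecules, rises by 9.5 kcal/mol; both barriers are in electronic energy in the gas phase.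

What do the surroundings do to the climb? At B3LYP-D3(BJ)/def2-SVP, in electronic energy, a conductor-like polarizable continuum model of acetonitrile in place of the gas phase raises the barrier, counted from the separated molecules, by 2.5 kcal/mol. With the second model of that solvent, at B3LYP-D3(BJ)/def2-SVP, in electronic energy, the SMD (solvation model based on density) continuum model of acetonitrile in place of the gas phase raises the barrier, counted from the separated molecules, by 1.5 kcal/mol. Turning to the other solvent, at B3LYP-D3(BJ)/def2-SVP, in electronic energy, a conductor-like polarizable continuum model of toluene in place of the gas phase raises the barrier, counted from the separated molecules, by 1.5 kcal/mol. With its second model, at B3LYP-D3(BJ)/def2-SVP, in electronic energy, the SMD (solvation model based on density) continuum model of toluene in place of the gas phase moves the barrier, counted from the separated molecules, by 0.4 kcal/mol: the two values count as about the same.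

Where does the step lead once the ring is closed? The step shows a -69.6 kcal/mol reaction energy between the minima at the two ends of the path, in electronic energy at ωB97M-V/def2-TZVP//B3LYP-D3(BJ)/def2-SVP in the gas phase. The same step shows a -67.1 kcal/mol reaction energy between the minima at the two ends of the path, in electronic energy at B3LYP-D3(BJ)/def2-SVP in the gas phase.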